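On first sight of the structures the forecaster reasoned that neither partner carried much activation. The step as drawn, for later me: `C[C:3](=[CH2:7])/[CH:2]=[CH:5]/COC/[CH:8]=[CH:6]/Cl>>C[C:3]1=[CH:2][C@H:5]2COC[C@H:8]2[C@H:6](Cl)[CH2:7]1`. As drawn, from left to right, this step is an intramolecular Diels-Alder reaction.

Reading it off the labels: C7, C3, C2 and C5 make up the diene, with a methyl group on C3. C8 and C6 make up the alkene, with a chlorine on C6. A short tether of a methylene, an oxygen and a methylene joins C5 to C8. Two bonds form, C7-C6 and C5-C8. C7-C3, C2-C5 and C6-C8 each drop to a single bond, and C3-C2 rises to a double bond. The product has a five-membered ring holding the oxygen, fused to a six-membered ring that carries the chlorine and the methyl group.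

Back to the forecast. The forecaster reasoned that a lone chlorine and a lone methyl group were weak perturbations, and that the frontier orbital match would be poor. The forecaster expected the tether to force the reacting ends close, but the diene would have to pay something to reach its reactive arrangement. It judged that closing the oxygen ring would add a small further cost. The barrier should then be set by that poor match and those costs, with the tether giving no help in electronic energy.

For the geometry, the forecaster expected the two forming bonds to be unequal. It reasoned that the tether would pull C5 and C8 towards each other, and that the chlorine on C6 and the methyl group on C3 would leave the C7 end less developed. C5-C8 should therefore be noticeably the shorter contact and C7-C6 the longer one. With both bonds well short of their final lengths and the diene only partly distorted, the transition state should be central.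

Now the energy. What follows is electronic energy at ωB97M-V/def2-TZVP on geometries from B3LYP-D3(BJ)/def2-SVP in the gas phase, with each barrier counted from the minimum at the reactant end of the path, wherever nothing else is named. Level after level on the same structures (the saddle point and the minima on both sides, from B3LYP-D3(BJ)/def2-SVP), the barrier in electronic energy above the minimum at the reactant end of the path in the gas phase reads 21.6 kcal/mol at B3LYP-D3(BJ)/def2-SVP, 24.9 kcal/mol at M06-2X/6-311+G(d,p), 23.7 kcal/mol at M06-2X/6-31G(d), 28.2 kcal/mol at ωB97X-D/def2-TZVP and 26.5 kcal/mol at ωB97M-V/def2-TZVP. The blind forecast of 27.0 kcal/mol for the barrier in electronic energy above the minimum at the reactant end of the path at ωB97M-V/def2-TZVP//B3LYP-D3(BJ)/def2-SVP in the gas phase was 0.5 kcal/mol too high, which counts as a hit.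

Over the whole step, the calculation has a -46.2 kcal/mol reaction energy at ωB97M-V/def2-TZVP//B3LYP-D3(BJ)/def2-SVP in the gas phase, in electronic energy, between the minima at the two ends of the path. A check on the medium comes next. The barrier, counted from the reactant at its lowest located minimum, moves by 0.4 kcal/mol on the way from the gas phase into the SMD (solvation model based on density) continuum model of acetonitrile, at B3LYP-D3(BJ)/def2-SVP, in electronic energy: the two values count as about the same.

On to the saddle point itself, which is the cis one. It has a single imaginary frequency of 498i cm-1, and the path runs in one stage.

Start with the contact at the chlorine end. The optimised structure has a C7-C6 distance of 2.24 Å at the transition state. The forecast of 2.42 Å for C7-C6 was 0.18 Å too long.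

Then the contact on the tether side, where the geometry shows a C5-C8 distance of 2.27 Å. The forecast of 2.12 Å for C5-C8 was 0.15 Å too short, which counts as a hit. But the guess that C5-C8 would be noticeably shorter than C7-C6 does not hold: the distances are nearly equal.

For scale, the new bonds end up at a C7-C6 distance of 1.52 Å at the product end of the path and a C5-C8 distance of 1.55 Å.

Last question: how far along is the saddle point? Bond orders are Wiberg bond orders in the IAO basis and charges are IAO charges, at B3LYP-D3(BJ)/def2-SVP. The two new bonds stand at a bond order of 0.36 for C7-C6 at the transition state and a bond order of 0.32 for C5-C8. The diene carbons show a bond order of 1.34 for C3-C2, a bond order of 1.49 for C7-C3 and a bond order of 1.50 for C2-C5. The old alkene link comes with a bond order of 1.50 for C6-C8. C7-C6 has covered 36% of the way to its product bond order, and C5-C8 has covered 33% of the way to its product bond order. The two forming bonds have made 34% of their change in bond order on average. At the transition state, C7-C6 and C5-C8 are about equally far along. The blind forecast that the transition state would be central does not hold: this is an early transition state.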